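The bonds to be made and those to be broken can be read from the drawn step: `COC(=O)[N-:9]/[N+:6](C)=[N:2]/C.C[Se][CH:7]=[CH2:3]>>COC(=O)[N:9]1[N:6](C)[N:2](C)[C@@H:7]([Se]C)[CH2:3]1`. The step drawn here, read from left to right, is a 1,3-dipolar cycloaddition of an azimine to an alkene. On the left stand two molecules. The azimine `C/[N:2]=[N+:6](\C)[N-:9]C(=O)OC` holds an open chain of three nitrogen atoms: N9 carries the formal negative charge and a methoxycarbonyl group, the middle atom N6 carries the formal positive charge and a methyl group, and N2 carries a methyl group and is doubly bonded to N6. The alkene `[CH2:3]=[CH:7][Se]C` has a methylseleno group and one hydrogen on C7, and C3 is its methylene end. On the right stands one molecule, `COC(=O)[N:9]1[CH2:3][C@H:7]([Se]C)[N:2](C)[N:6]1C`, a saturated five-membered ring of three nitrogen atoms and two carbon atoms. N2-C7 forms and N9-C3 forms. N2-N6 drops to a single bond and C7-C3 drops to a single bond. N9 and N6 bear no formal charge in the ring. N2 is bonded to N6, C7 and its methyl carbon, and N9 to N6, C3 and the carbonyl carbon. C7, bonded to N2, selenium and C3, is a stereocentre drawn with one configuration. Both levels are run on one set of geometries, from B3LYP-D3(BJ)/def2-SVP; by reaction energy is meant the difference between the separate, relaxed molecules of the two sides; the comparison is of electronic energies in the gas phase. This step's reaction energy is -46.5 kcal/mol at B3LYP-D3(BJ)/def2-SVP and -48.2 kcal/mol at ωB97M-V/def2-TZVP: the reaction energy shifts by -1.7 kcal/mol. Within the class, over 232 counted steps, the median shift is -1.5 kcal/mol, with eight of ten between -2.9 kcal/mol and -0.2 kcal/mol; among those counted, this step lies inside that span. On a further step of the class, the reaction energy at ωB97M-V/def2-TZVP is estimated as the one at B3LYP-D3(BJ)/def2-SVP less 1.5 kcal/mol, give or take 1.4 kcal/mol, as far as that span reaches from the median; it is the shift's spread that the margin measures: how near either level comes to the true value is another matter. This step by the rule: -46.5 kcal/mol less 1.5 kcal/mol comes to -48.0 kcal/mol, against -48.2 kcal/mol at ωB97M-V/def2-TZVP; the difference, 0.2 kcal/mol, is inside the margin.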